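Which bonds are made and which are lost in the step `C/[N+:8]([O-:9])=[CH:2]/C#N.CS(=O)(=O)/[N:1]=[CH:4]/C>>CS(=O)(=O)[N:1]1[C@@H:2](C#N)[N:8](C)[O:9][C@H:4]1C`, and what separates its two sides?

The step drawn here, read from left to right, is a 1,3-dipolar cycloaddition of a nitrone to an imine.

C2-N1 and O9-C4 have to be made: C2-N1 joins the carbon of the nitrone to the nitrogen of the imine, and O9-C4 joins the oxygen of the nitrone to the carbon of the imine. C2-N8 drops to a single bond, and N1-C4 drops to a single bond. No atom leaves either molecule. On the left stand two separate molecules. The nitrone is an open chain of C2, N8 and O9, with a double bond between C2 and N8; N8 carries the formal positive charge and O9 the formal negative charge. C2 bears the cyano group and one hydrogen, and N8 bears a methyl group. The imine has its double bond between N1 and C4; N1 bears the methylsulfonyl group, and C4 bears a methyl group and one hydrogen. On the right stands one molecule, a neutral five-membered ring in the order N1, C2, N8, O9, C4, which holds every atom of both partners. The formal charges on N8 and O9 are gone in it. C2 and C4 are drawn as stereocentres in the product, each keeping its one hydrogen.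

The level is B3LYP-D3(BJ)/def2-SVP in the gas phase, for geometries and harmonic frequencies too; both reaction energies are differences between the separate, relaxed molecules of the two sides, product side less reactant side; the class is one in which two molecules become one; each species counts as an ideal gas at 1 atm, 298.15 K. The correction of this step is +18.1 kcal/mol: its reaction energy is -23.8 kcal/mol in electronic energy and -5.7 kcal/mol in free energy. Two molecules end as one, so free motion has turned into vibration: the entropy term alone comes to +15.3 kcal/mol; zero-point energy and thermal enthalpy make up the other +2.8 kcal/mol of the correction. For the 22,021 computed steps of whatever class in which two molecules become one, the largest with 28 non-hydrogen atoms, around a median of +18.1 kcal/mol, four in five of the corrections lie from +16.1 kcal/mol to +19.7 kcal/mol; for a similar step of a class not counted here: add 18.1 kcal/mol to its electronic reaction energy; margin 2.0 kcal/mol. The margin is too narrow for some kinds of joining, though, whose correction is only about 15 kcal/mol. The 73 steps counted for this class have their median correction at +17.6 kcal/mol, and four in five of the corrections lie between +17.0 kcal/mol and +18.6 kcal/mol; this step's own correction lies inside that range. The class's rule gives a further step's reaction energy in free energy as its electronic reaction energy plus 17.6 kcal/mol, give or take 1.0 kcal/mol, that range's farthest reach from its median; a margin here is on the correction alone, not on the reaction energy's own accuracy. On this step the rule by the count of molecules gives -5.7 kcal/mol, which is the computed value to the tenth. With the class's median instead, -23.8 kcal/mol plus 17.6 kcal/mol makes -6.2 kcal/mol, 0.5 kcal/mol away from the computed -5.7 kcal/mol, inside the class's margin of 1.0 kcal/mol; of the two the rule by the count of molecules lands nearer.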